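Between the diene `FC(F)(F)[C:2]([CH:8]=[CH2:4])=[CH2:9]` and the dienophile `COC(=O)[C:3](Br)=[CH2:6]` we have to make two new carbon-carbon bonds, and there are two ways of pairing the ends. On one fork, drawn as `FC(F)(F)[C:2]([CH:8]=[CH2:4])=[CH2:9].COC(=O)[C:3](Br)=[CH2:6]>>COC(=O)[C@:3]1(Br)[CH2:9][C:2](C(F)(F)F)=[CH:8][CH2:4][CH2:6]1`, C4-C6 forms and C9-C3 forms. On the other, drawn as `FC(F)(F)[C:2]([CH:8]=[CH2:4])=[CH2:9].COC(=O)[C:3](Br)=[CH2:6]>>COC(=O)[C@@:3]1(Br)[CH2:4][CH:8]=[C:2](C(F)(F)F)[CH2:9][CH2:6]1`, C4-C3 forms and C9-C6 forms. No atom leaves either molecule: bromine and the ester group stay on C3, and the trifluoromethyl group stays on C2. On both forks C4-C8 and C2-C9 drop to single bonds, C6-C3 drops to a single bond, and C8-C2 rises to a double bond. Either way a ring of six atoms closes, with its one remaining double bond between C2 and C8.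

The pairing settles where the two substituted carbons end up. With the C9-C3 bond in place, C9 stands between C3 and C2, and we have the meta product `COC(=O)[C@@:3]1(Br)[CH2:6][CH2:4][CH:8]=[C:2](C(F)(F)F)[CH2:9]1`. With the C4-C3 bond in place, C3 and C2 stand across the ring from each other, and we have a para product, `COC(=O)[C@@]1(Br)CC=C(C(F)(F)F)CC1`.

Each pairing then comes in two forms. We watch the methoxycarbonyl group: on an endo path it points towards the diene's two inner carbons, on an exo path away from them. That leaves us four paths to follow: endo meta, exo para, endo para and exo meta. In all four, the reacting atoms form a ring of six atoms at the transition state. So what is open? How far has each new bond come at each saddle point, how high is each barrier, and does the pairing or the endo and exo choice separate the paths?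

We need two conventions on the board before we start. For the bonds, by bond order is meant the Wiberg bond order in the IAO basis, at B3LYP-D3(BJ)/def2-SVP. For the heights, barriers are counted from the separated molecules; unless something else is named they are given in electronic energy, in the gas phase, at ωB97M-V/def2-TZVP//B3LYP-D3(BJ)/def2-SVP.

We begin with the endo meta path. C4-C6 has made 44% of its change in bond order at the transition state of the endo meta path, and C9-C3 has made 24% of its change in bond order. On average the two forming bonds stand at 34% of their change in bond order. For this saddle point the calculation gives a barrier of 14.7 kcal/mol in electronic energy above the separated molecules at ωB97M-V/def2-TZVP//B3LYP-D3(BJ)/def2-SVP in the gas phase on the endo meta path.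

Now we switch pairing and face, to the exo para path. C4-C3 has made 22% of its change in bond order at the transition state of the exo para path, and C9-C6 has made 46% of its change in bond order. On average the two forming bonds stand at 34% of their change in bond order. Here we come to a barrier of 16.2 kcal/mol in electronic energy above the separated molecules at ωB97M-V/def2-TZVP//B3LYP-D3(BJ)/def2-SVP in the gas phase on the exo para path.

The endo para path makes the same two bonds as the exo para path. C4-C3 has made 22% of its change in bond order at the transition state of the endo para path, and C9-C6 has made 46% of its change in bond order. On average the two forming bonds stand at 34% of their change in bond order. The optimised structure has a barrier of 15.7 kcal/mol in electronic energy above the separated molecules at ωB97M-V/def2-TZVP//B3LYP-D3(BJ)/def2-SVP in the gas phase on the endo para path.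

That leaves the exo meta path. C4-C6 has made 44% of its change in bond order at the transition state of the exo meta path, and C9-C3 has made 25% of its change in bond order. On average the two forming bonds stand at 35% of their change in bond order. This one shows a barrier of 16.1 kcal/mol in electronic energy above the separated molecules at ωB97M-V/def2-TZVP//B3LYP-D3(BJ)/def2-SVP in the gas phase on the exo meta path.

Let us set the barriers side by side, beginning with the two endo paths. The barrier in electronic energy above the separated molecules at ωB97M-V/def2-TZVP//B3LYP-D3(BJ)/def2-SVP in the gas phase of the endo meta path and that of the endo para path lie 1.0 kcal/mol apart, which counts as about the same, and the endo meta path and the endo para path lie too close to name a winner. What about the exo meta path beside the endo meta path? Going from the endo meta path to the exo meta path raises the barrier in electronic energy above the separated molecules at ωB97M-V/def2-TZVP//B3LYP-D3(BJ)/def2-SVP in the gas phase by 1.4 kcal/mol, from 14.7 kcal/mol to 16.1 kcal/mol. And the exo para path beside the endo meta path? Going from the endo meta path to the exo para path raises the barrier in electronic energy above the separated molecules at ωB97M-V/def2-TZVP//B3LYP-D3(BJ)/def2-SVP in the gas phase by 1.5 kcal/mol, from 14.7 kcal/mol to 16.2 kcal/mol. And the two exo paths beside each other? The barrier in electronic energy above the separated molecules at ωB97M-V/def2-TZVP//B3LYP-D3(BJ)/def2-SVP in the gas phase on the exo para path, 16.2 kcal/mol, and that on the exo meta path, 16.1 kcal/mol, are about the same. All four barriers span a range of 1.5 kcal/mol between the lowest and the highest value of the barrier in electronic energy above the separated molecules at ωB97M-V/def2-TZVP//B3LYP-D3(BJ)/def2-SVP in the gas phase in the series.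

Now the saddle points themselves. How evenly do the two new bonds grow on each path? In rising order of the synchronicity at the transition state: the endo para path, 0.64, and the exo para path, 0.65, about the same; the endo meta path, 0.71, and the exo meta path, 0.72, about the same. Every path joins one end of the diene to C6 and the other end to C3. Which of the two has come further? On the para paths, at the transition state of the endo para path, C9-C6 is further along than C4-C3, and at the transition state of the exo para path, C9-C6 is further along than C4-C3. On the meta paths, at the transition state of the endo meta path, C9-C3 is less advanced than C4-C6, and at the transition state of the exo meta path, C9-C3 is less advanced than C4-C6. And where do these saddle points stand along the way? The transition state is early in all four paths.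

That leaves the products. In rising order of the reaction energy in electronic energy between the separate, relaxed molecules of the two sides at ωB97M-V/def2-TZVP//B3LYP-D3(BJ)/def2-SVP in the gas phase: the endo meta path, -53.6 kcal/mol, and the exo meta path, -53.6 kcal/mol, and the endo para path, -53.3 kcal/mol, and the exo para path, -53.3 kcal/mol, about the same.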